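Look at what sits on and beside the reacting atoms in `CC(=O)N(C)[C:8]1=[C:5](C)[CH2:3]O[CH2:9]1>>CC(=O)N(C)[c:8]1[c:5](C)[cH:3]o[cH:9]1.[H][H]`. You have a five-membered ring holding one oxygen. C3 and C9 both flank that oxygen, and each bears a named hydrogen: H3 on C3, H9 on C9. C8, next to C9, carries the nitrogen of an amide group, a nitrogen that also bears a methyl group. C5, next to C3, carries a methyl group, and C5 and C8 share the double bond of the ring. Which bonds must change? H3-C3 and C9-H9 break, and H3-H9 forms. As drawn, from left to right, this step is a loss of dihydrogen from a five-membered ring (a 1,4-elimination across the ring).

What should you make of that from the structures alone? Both carbon-hydrogen bonds would lengthen while the new bond between the hydrogens assembles, with a single transition state and no intermediate. The forecaster reasoned that two strong carbon-hydrogen bonds would have to be well broken before the new bond paid back, and it judged the barrier from that. It reasoned that the nitrogen on C8 would let C9 tolerate partial positive character as H9 departed, which is probably mistaken: that nitrogen's donation through the double bond would support such a charge at C3, not C9. On the forecaster's premise, C3 would get less help from the methyl group on C5. So C9-H9 should change before H3-C3. The transition state should lie roughly midway, a central one. The whole path should run as one smooth stage.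

Now walk along the path. Unless the sentence names something else, read every energy as electronic energy at B3LYP-D3(BJ)/def2-SVP in the gas phase and every barrier as measured from the minimum at the reactant end of the path. The bond orders are of Wiberg's kind, in the IAO basis and the charges are IAO charges. Watch H3-H9 against H3-C3 and C9-H9. 2% of the way along the stretch of the path in which the bonds change, the electronic energy at B3LYP-D3(BJ)/def2-SVP in the gas phase lies 22.7 kcal/mol above the minimum at the reactant end of the path; H3-H9 measures 1.66 Å (bond order 0.04), H3-C3 measures 1.17 Å (0.87), C9-H9 measures 1.17 Å (0.87).

Where does the transition state lie? The transition state comes at 38% of the stretch of the path in which the bonds change. The blind forecast that the transition state would be central holds: early or late is judged here by the bond orders: on average the three forming and breaking bonds have come 48% of their way at the transition state (early under 40%, late over 60%), which makes it central; the place on the way, in per cent of the stretch, is a second measure.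

How high is the climb? The calculation gives a barrier of 55.1 kcal/mol at ωB97M-V/def2-TZVP//B3LYP-D3(BJ)/def2-SVP in the gas phase, in electronic energy, above the minimum at the reactant end of the path. For the path itself you read a barrier of 52.0 kcal/mol at B3LYP-D3(BJ)/def2-SVP in the gas phase, in electronic energy, above the minimum at the reactant end of the path. The blind forecast of 48.0 kcal/mol for the barrier in electronic energy above the minimum at the reactant end of the path at B3LYP-D3(BJ)/def2-SVP in the gas phase turned out 4.0 kcal/mol too low.

Do H3-C3 and C9-H9 move one after the other? The blind forecast that C9-H9 would change before H3-C3 along the path does not hold: along the path H3-C3 and C9-H9 change together. H3-C3 and C9-H9 are about equally far along at the transition state.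

And the shape of the whole path? The blind forecast that the path would run in one stage holds: along the path the bonds change in one stage.

Return now to H3-H9, H3-C3 and C9-H9. 72% of the way along the stretch of the path in which the bonds change, the electronic energy at B3LYP-D3(BJ)/def2-SVP in the gas phase lies 37.9 kcal/mol above the minimum at the reactant end of the path; H3-H9 measures 0.79 Å (bond order 0.84), H3-C3 measures 1.87 Å (0.11), C9-H9 measures 1.87 Å (0.11). Careful here: the point at 72% of that stretch is not the path's end: its energy stands 23.8 kcal/mol above the minimum at the product end of the path. The step carries a reaction energy of 14.1 kcal/mol at B3LYP-D3(BJ)/def2-SVP in the gas phase, in electronic energy, between the minima at the two ends of the path.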